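`C[Si](C)(C)[C:5]1=[CH:7][CH2:8][O:2][S@@:6](=O)[CH2:3]1`

Two bonds have to break in this step, C3-S6 and C8-O2, and no new bond has to be made between atoms that were unconnected. The reactant `C[Si](C)(C)[C:5]1=[CH:7][CH2:8][O:2][S@@:6](=O)[CH2:3]1` is a six-membered ring in which S6 and O2 are direct neighbours. S6 is tied to the methylene carbon C3 and O2 to the methylene carbon C8. The remaining two ring atoms, C5 and C7, share a double bond, and C5 carries the trimethylsilyl group. Once both ring bonds are lost, the carbon chain is released as `C[Si](C)(C)[C:5]([CH:7]=[CH2:8])=[CH2:3]` and the sulfur-oxygen unit as `O=[S:6]=[O:2]`. In the drawn structures C3-C5 rises to a double bond, C7-C8 rises to a double bond, C5-C7 drops to a single bond, and O2-S6 gains double-bond character. The reacting atoms form a ring of six atoms at the transition state, and the arrangement is the endo one.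

Three questions are left open by the drawings. Does the ring open in a single passage or by way of an intermediate? Where on the path does the transition state lie? How high is the barrier?

Two conventions are needed for what comes next. For the energies, unless something else is named, an energy here is an electronic energy at B3LYP-D3(BJ)/def2-SVP in the gas phase, and a barrier is counted from the minimum at the reactant end of the path. For the bonds, bond orders are Wiberg bond orders in the IAO basis.

On the question of an intermediate, the path runs in one stage. The path can then be read from the reactant end, with attention on the two ring bonds that hold the sulfur-oxygen unit to the carbon chain. In the computed path, 25% into the stretch of the path in which the bonds change, the electronic energy at B3LYP-D3(BJ)/def2-SVP in the gas phase stands at 12.4 kcal/mol above the minimum at the reactant end of the path; C3-S6 is 2.09 Å long (bond order 0.65), C8-O2 is 1.67 Å long (0.74).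

The next thing to look for is the place at which each of the two bonds has gone through the middle of its own change. For the bond at sulfur, C3-S6 reaches half of its change at 45% of the stretch of the path in which the bonds change. For the bond at oxygen, C8-O2 reaches half of its change at 41% of that stretch.

The location of the saddle point can be set beside these marks: the transition state comes at 47% of that stretch. As a description of its character, judged by how far the bond changes have come, the transition state is central.

At that point the path's own energy amounts to a barrier of 19.5 kcal/mol in electronic energy above the minimum at the reactant end of the path at B3LYP-D3(BJ)/def2-SVP in the gas phase. A single-point energy on the same geometries yields a barrier of 25.2 kcal/mol in electronic energy above the minimum at the reactant end of the path at ωB97M-V/def2-TZVP//B3LYP-D3(BJ)/def2-SVP in the gas phase.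

What remains is the far side of the saddle point, where the two fragments are still within reach of each other and the same two contacts are the ones to inspect. On that side, 76% into the stretch of the path in which the bonds change, the electronic energy at B3LYP-D3(BJ)/def2-SVP in the gas phase stands at 14.3 kcal/mol above the minimum at the reactant end of the path; C3-S6 is 2.50 Å long (bond order 0.19), C8-O2 is 2.36 Å long (0.11).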